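Look at the reaction as drawn, here for the cyclopentyl member: `C1CCC([C:5]([CH:8]=[C:4]=[O:2])=[O:9])C1.C[C:10]#[CH:3]>>C[c:10]1[c:4](=[O:2])[cH:8][c:5](C2CCCC2)[o:9][cH:3]1`. The 4-pyridyl member starts from `[O:2]=[C:4]=[CH:8][C:5](=[O:9])c1ccncc1` and takes the same alkyne, `[CH:3]#[C:10]C`. Two bonds form, O9-C3 and C4-C10. C4 is the middle carbon of the ketene, with double bonds to O2 and C8. C10 carries the methyl group, and C3 is the alkyne end that carries hydrogen. Reading the product as drawn, C5-C8 rises to a double bond, while O9-C5 and C8-C4 each drop to a single bond and C3-C10 drops from a triple to a double bond.

One thing is changed between the members: the group on C5. C5 itself takes on no new partner. It sits next to O9, an atom that does, and C8 is all that stands between C5 and C4.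

From these structures, a forecaster expected the alkyne to give electrons and the acylketene to accept them. The barrier would then depend mainly on how low the acceptor orbital of the acylketene would lie. The forecaster reasoned that the flat 4-pyridyl ring would pull electron density out of the O9-C5-C8-C4 unit. That pull should lower the acceptor orbital and make both reacting ends hungrier for the alkyne. The forecaster pictured the ring staying conjugated with the O9-C5-C8-C4 unit all the way to the product. The saturated cyclopentyl group should raise that orbital instead. The 4-pyridyl member should therefore have the lower barrier. The forecaster argued that a group one atom off the reacting ends would act through a single carbonyl. The forecaster guessed a figure for the gap on that ground.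

Barriers are counted from the separated molecules; unless something else is named they are given in electronic energy, in the gas phase, at ωB97M-V/def2-TZVP//B3LYP-D3(BJ)/def2-SVP. On the two barriers of the pair: the blind forecast that the 4-pyridyl member would have the lower barrier holds: the barrier in electronic energy above the separated molecules at ωB97M-V/def2-TZVP//B3LYP-D3(BJ)/def2-SVP in the gas phase for the 4-pyridyl member, 24.2 kcal/mol, is lower than that for the cyclopentyl member, 25.8 kcal/mol. The blind forecast of 2.0 kcal/mol for the gap by which the 4-pyridyl member would lie below the other, both barriers taken in electronic energy above the separated molecules at ωB97M-V/def2-TZVP//B3LYP-D3(BJ)/def2-SVP in the gas phase, came out 0.4 kcal/mol too large, which counts as a hit. Read from one member to the other, the barrier in electronic energy above the separated molecules at ωB97M-V/def2-TZVP//B3LYP-D3(BJ)/def2-SVP in the gas phase of the cyclopentyl member lies 1.6 kcal/mol above that of the 4-pyridyl member.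

Now the two transition states. The bond orders are of Wiberg's kind, in the IAO basis, at B3LYP-D3(BJ)/def2-SVP. The transition state is early in both members. The group on C5 sits beside O9. The bonds to ask about are O9-C3 and then C4-C10. The two members are about the same in the mean share of their change in bond order that the two forming bonds have made, the share of its change in bond order that O9-C3 has made, the share of its change in bond order that C4-C10 has made and the synchronicity, all at the transition state. Taking the two new bonds of one member by themselves, at the transition state of the 4-pyridyl member, C4-C10 is further along than O9-C3.

The step ends at the ring products, `Cc1coc(C2CCCC2)cc1=O` for the cyclopentyl member and `Cc1coc(-c2ccncc2)cc1=O` for the 4-pyridyl member. The reaction energy in electronic energy between the separate, relaxed molecules of the two sides at ωB97M-V/def2-TZVP//B3LYP-D3(BJ)/def2-SVP in the gas phase for the 4-pyridyl member, -56.1 kcal/mol, and that for the cyclopentyl member, -56.3 kcal/mol, are about the same. For a second look at the two barriers, the barrier in electronic energy above the separated molecules at B3LYP-D3(BJ)/def2-SVP in the gas phase for the cyclopentyl member, 18.1 kcal/mol, is higher than that for the 4-pyridyl member, 16.0 kcal/mol.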